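`CO[C:9]1=[C:8](C=O)[CH2:4][C:1](=O)[O:3][CH2:2]1`

C9 carries the methoxy group. C8, its neighbour across the ring double bond, carries the aldehyde group. C1 is the carbonyl carbon of an ester group, and O3 is the ring oxygen of that ester. C2 is a methylene bonded to O3 and C9. C4 is a methylene bonded to C1 and C8. The ring has six atoms. Now I write the step down: `CO[C:9]1=[C:8](C=O)[CH2:4][C:1](=O)[O:3][CH2:2]1>>CO[C:9]([C:8](C=O)=[CH2:4])=[CH2:2].O=[C:1]=[O:3]`.

The step drawn here, read from left to right, is a retro-hetero-Diels-Alder loss of carbon dioxide from a 3,6-dihydro-2-pyranone to a diene.

I read the changes one at a time. Two bonds break: C4-C1 and C2-O3. C4-C8 rises to a double bond. C9-C2 rises to a double bond. O3-C1 rises to a double bond. C8-C9 drops to a single bond. That settles the bookkeeping.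

The forecaster pictured the methoxy group as a donor and the aldehyde as an acceptor. It reasoned that this push-pull pair and the stability of carbon dioxide would keep the barrier below that of an all-carbon ring. The forecaster reasoned that two broken single bonds would be balanced by a strong new pi bond in carbon dioxide and a conjugated carbon-carbon pi bond. It expected a reaction energy close to thermoneutral and slightly downhill.

Now I want the height of the climb. Unless something else is named, an energy here is an electronic energy at ωB97M-V/def2-TZVP on geometries from B3LYP-D3(BJ)/def2-SVP in the gas phase, and a barrier is counted from the reactant at its lowest located minimum. The calculation gives a barrier of 52.4 kcal/mol in electronic energy above the reactant at its lowest located minimum at ωB97M-V/def2-TZVP//B3LYP-D3(BJ)/def2-SVP in the gas phase. The blind forecast of 37.0 kcal/mol for the barrier in electronic energy above the reactant at its lowest located minimum at ωB97M-V/def2-TZVP//B3LYP-D3(BJ)/def2-SVP in the gas phase lies 15.4 kcal/mol under the calculated value.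

That is my starting figure. I go on from the bare electronic energy, one kind at a time. My next entry is a barrier of 49.8 kcal/mol in electronic energy with zero-point energy above the reactant at its lowest located minimum at ωB97M-V/def2-TZVP//B3LYP-D3(BJ)/def2-SVP in the gas phase. Then I write down a barrier of 49.8 kcal/mol in enthalpy above the reactant at its lowest located minimum at ωB97M-V/def2-TZVP//B3LYP-D3(BJ)/def2-SVP in the gas phase. After that I take a barrier of 50.3 kcal/mol in free energy (harmonic, 1 atm) above the reactant at its lowest located minimum at ωB97M-V/def2-TZVP//B3LYP-D3(BJ)/def2-SVP in the gas phase. Now the low modes. The entry becomes a barrier of 49.9 kcal/mol in free energy (low modes after Grimme, 1 atm) above the reactant at its lowest located minimum at ωB97M-V/def2-TZVP//B3LYP-D3(BJ)/def2-SVP in the gas phase.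

One choice remains. The standard state of a free energy for a dissolved species fixes it at unit molar concentration. I note a barrier of 50.3 kcal/mol in free energy (harmonic, 1 M) above the reactant at its lowest located minimum at ωB97M-V/def2-TZVP//B3LYP-D3(BJ)/def2-SVP in the gas phase.

I keep the structures and change the method. Keeping the structures of the saddle point and of the minima on both sides as B3LYP-D3(BJ)/def2-SVP gave them, the barrier in electronic energy above the reactant at its lowest located minimum in the gas phase is 45.8 kcal/mol at B3LYP-D3(BJ)/def2-SVP, 43.3 kcal/mol at B3LYP-D3(BJ)/def2-TZVP, 52.6 kcal/mol at M06-2X/6-311+G(d,p), 55.0 kcal/mol at M06-2X/6-31G(d) and 52.4 kcal/mol at ωB97M-V/def2-TZVP.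

Solvent is the last thing I vary. Going from the gas phase to the SMD (solvation model based on density) continuum model of acetonitrile at B3LYP-D3(BJ)/def2-SVP, in electronic energy, moves the barrier, counted from the reactant at its lowest located minimum, by 0.2 kcal/mol, which counts as about the same. Going from the gas phase to the SMD (solvation model based on density) continuum model of toluene at B3LYP-D3(BJ)/def2-SVP, in electronic energy, moves the barrier, counted from the reactant at its lowest located minimum, by 0.2 kcal/mol, which counts as about the same.

Where does the step lead? I note a reaction energy in electronic energy between the minima at the two ends of the path at ωB97M-V/def2-TZVP//B3LYP-D3(BJ)/def2-SVP in the gas phase that comes to -1.7 kcal/mol. For the balance of the two sides, the blind forecast of -3.0 kcal/mol for the reaction energy in electronic energy between the separate, relaxed molecules of the two sides at ωB97M-V/def2-TZVP//B3LYP-D3(BJ)/def2-SVP in the gas phase lies 2.1 kcal/mol under the calculated value.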